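`C[C:5]#[N+:3][CH-:1][C:8](Oc1ccccc1)=[CH2:7]>>C[C:5]1=[N:3][CH:1]=[C:8](Oc2ccccc2)[CH2:7]1`

`CC(=O)N(C)[C:8](=[CH2:7])[CH-:1][N+:3]#[C:5]C>>CC(=O)N(C)[C:8]1=[CH:1][N:3]=[C:5](C)[CH2:7]1`

As drawn, from left to right, either reaction is a 1,5-electrocyclisation of a C-vinyl nitrile ylide.

The single change between the two structures is the group on C8: the phenoxy member has a phenoxy group there, attached through its oxygen, and the acetyl(methyl)amino member has an acetyl(methyl)amino group, attached through its nitrogen. The rest of the drawing is the same in both. Each starting molecule is an open chain. C7 is a methylene end, double-bonded to C8. C8 is joined to C1, a carbon with one hydrogen and a formal negative charge. C1 is joined to N3, which has a formal positive charge, and N3 is triple-bonded to C5, which has a methyl group. In both members, the new bond C5-C7 forms and closes the chain into a ring. C5-N3 drops to a double bond, C8-C7 drops to a single bond, and C1-C8 rises to a double bond. The drawing has no bond breaking outright. The changed group stands on C8, an atom directly bonded to C7, which is one end of the new bond. Each product is a neutral five-membered ring with one nitrogen, and it keeps the varied group on its ring carbon.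

No structure is optimised anew for either level: the geometries are those of B3LYP-D3(BJ)/def2-SVP; the zero of both barriers is the reactant at its lowest located minimum; which barrier is the lower is said only for gaps over 1.0 kcal/mol; the numbers compared are electronic energies in the gas phase.

At B3LYP/def2-SVP the barrier is 14.9 kcal/mol for the phenoxy member and 12.5 kcal/mol for the acetyl(methyl)amino member; between the two lies a gap of 2.4 kcal/mol, the acetyl(methyl)amino member being the lower.

At B3LYP-D3(BJ)/def2-SVP the calculation gives 13.6 kcal/mol for the phenoxy member and 11.1 kcal/mol for the acetyl(methyl)amino member; the gap is 2.5 kcal/mol, and the lower barrier is the acetyl(methyl)amino member's.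

Going from B3LYP/def2-SVP to B3LYP-D3(BJ)/def2-SVP, the barrier of the phenoxy member moves by -1.3 kcal/mol, that of the acetyl(methyl)amino member by -1.4 kcal/mol; the gap between the two, counted as the acetyl(methyl)amino member's barrier less the phenoxy member's, changes from -2.4 kcal/mol to -2.5 kcal/mol, by 0.1 kcal/mol.

Among 112 counted pairs that 98 reactions of the class form, the sizes of the moves have these medians: 1.1 kcal/mol for a barrier, 0.4 kcal/mol for a gap; for eight of ten gaps the move is 0.8 kcal/mol or less; 61 of the pairs have a gap that is called at B3LYP/def2-SVP: at B3LYP-D3(BJ)/def2-SVP the order is kept in 47 of these, turned round in none and too close to call in 14; this pair is among those counted.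

Where a further pair of the class comes in, carry the gap over from B3LYP/def2-SVP to B3LYP-D3(BJ)/def2-SVP unchanged and allow 0.8 kcal/mol, which covers eight cases of ten; a barrier by itself moves by 1.1 kcal/mol in the median, at least twice as far as a gap (0.4 kcal/mol); these numbers leave aside how near either level comes to the truth.

Worked on this pair: a move of 0.1 kcal/mol, within the 0.8 kcal/mol that eight of ten keep; and the order stands: the lower barrier is the acetyl(methyl)amino member's at B3LYP/def2-SVP and at B3LYP-D3(BJ)/def2-SVP.

How often such an estimate holds was counted on some computed cases of the class; for further cases it may hold less often.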